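In `CC(C)O[C:4](=[O:2])[CH:3]=[C:1]=[O:9].CO[C:8]#[CH:6]>>CO[c:8]1[o:2][c:4](OC(C)C)[cH:3][c:1](=[O:9])[cH:6]1`, the bonds that have to be made are O2-C8 and C1-C6, and every bond already present between the reacting atoms remains a bond. The step drawn here, read from left to right, is a [4+2] cycloaddition of an alpha-oxoketene with an alkyne to a 4H-pyran-4-one. One reactant is an isopropyl ester whose acyl carbon, C4, carries a double bond to O2 and a single bond to the oxygen of the isopropoxy group. C4 is joined by a single bond to C3, a carbon bearing one hydrogen. C3 is doubly bonded to C1, and C1 is doubly bonded to O9, so that C3, C1 and O9 make up the ketene unit. The two reacting ends of this molecule are the carbonyl oxygen O2 and the ketene carbon C1, linked through C4 and C3. The other reactant is a terminal alkyne: C8 and C6 are joined by a triple bond, C8 carries a methoxy group through its oxygen, and C6 carries one hydrogen. O2 bonds to the methoxy-bearing C8, and C1 bonds to the hydrogen-bearing C6. In the same step, O2-C4 drops to a single bond, C4-C3 rises to a double bond, C3-C1 drops to a single bond, and C8-C6 drops from a triple to a double bond. The new ring has six atoms, O2, C8, C6, C1, C3 and C4, with O2 as its one ring oxygen; C1 now bears O9 as a ring carbonyl, C8 the methoxy group and C4 the isopropoxy group, while C6 and C3 each keep their hydrogen. B3LYP-D3(BJ)/def2-SVP, gas phase, for energies, geometries and harmonic frequencies alike; in this class two molecules meet at the saddle point, and both barriers count from the separated molecules. Zero-point energy is what a molecule's vibrations keep at absolute zero; a barrier takes in its change from starting point to saddle point. In electronic energy 4.3 kcal/mol, with zero-point energy 5.1 kcal/mol: this reaction's correction comes to +0.8 kcal/mol. 239 reactions counted for the class: a median correction of +1.0 kcal/mol, four in five between +0.7 kcal/mol and +1.3 kcal/mol. A margin of 0.3 kcal/mol around the electronic barrier plus 1.0 kcal/mol took in at least four in five of these reactions: keep it for a further reaction. This reaction's own sum, 5.3 kcal/mol, misses the computed 5.1 kcal/mol by 0.2 kcal/mol: inside the margin. This step's electronic barrier is better taken from ωB97M-V/def2-TZVP, which on the same geometries gives 11.3 kcal/mol.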